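Question: for the reaction `CC[C@:7]1(C2OCCO2)[CH2:1][C:4](=O)[O:2]1>>CC[C:7](C1OCCO1)=[O:2].O=[C:4]=[CH2:1]`, which bonds change and how high is the barrier?

The reactant is a lactone with a four-membered ring of three carbons and one oxygen. C7 is the ring carbon that bears the substituents, an ethyl group and a dioxolane ring, and it carries no hydrogen. The dioxolane ring is five-membered and is attached through the carbon that stands between its two oxygens. C7 is also bonded to two ring neighbours: C1, a methylene carbon, and O2, the ring oxygen. C4 lies between C1 and O2 and carries the carbonyl oxygen, so O2, C4 and that oxygen make up the ester group of the lactone. C7 is a stereocentre as drawn.

On the right of the arrow stand two molecules, a ketone and ketene, and each ring atom can be traced into them. C7 and O2 go into the ketone, with the ethyl group and the dioxolane ring still on C7. C1 and C4 go into ketene, with the carbonyl oxygen still on C4. The oxygen of the ketone is therefore the former ring oxygen, and the oxygen of ketene is the former carbonyl oxygen of the lactone. Two bonds must go for this: C1-C7 breaks and O2-C4 breaks. The other two ring bonds stay: C1-C4 rises to a double bond and C7-O2 rises to a double bond. No connection forms between atoms that were apart in the reactant, and neither side of the arrow has a formal charge. The ketone has no stereocentre as drawn. One molecule gives two, and what remains to be answered is the height of the barrier for this cleavage.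

Each number in a solvent rests on single points at the gas-phase geometries, in electronic energy at B3LYP-D3(BJ)/def2-SVP, and is set against the gas phase; the barrier is counted from the minimum at the reactant end of the path; up to 0.5 kcal/mol counts as about the same. For the cleavage the calculation gives a barrier of 52.2 kcal/mol in the gas phase. The conductor-like model raises the barrier by 0.7 kcal/mol in acetonitrile and raises it by 0.4 kcal/mol in toluene: the second counts as about the same as in the gas phase. SMD raises the barrier by 1.0 kcal/mol in acetonitrile and raises it by 0.8 kcal/mol in toluene. The conductor-like model and SMD lie within 0.5 kcal/mol of each other in the barrier, for each solvent. By charge is meant the IAO charge. The labelled atoms are the four ring atoms of the drawn lactone, C1, C4, C7 and O2, where C1-C7 and O2-C4 break and where C1-C4 and C7-O2 each rise to a double bond. At the transition state the labelled atoms bear 0.22 e more charge, signs aside, than at the reactant end of the path. Take 100 steps computed alike whose labelled atoms bear over 0.10 e more charge, signs aside, at the transition state: acetonitrile in the conductor-like model lowers the barrier in 64 of them, leaves it about the same in 20 and raises it in 16; this step is among the 16 with the higher barrier; in SMD acetonitrile raises this step's barrier.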